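`CCC(=O)[C:5]#[N+:2][S-:9].CC(C)(C)[C:8]#[CH:3]`

A propanoyl group sits on C5 of the one reactant and a tert-butyl group on C8 of the other, in the reaction `CCC(=O)[C:5]#[N+:2][S-:9].CC(C)(C)[C:8]#[CH:3]>>CCC(=O)[c:5]1[n:2][s:9][c:8](C(C)(C)C)[cH:3]1`. The carbonyl carbon of the propanoyl group is bonded directly to C5, and the quaternary carbon of the tert-butyl group is bonded directly to C8. C3 carries one hydrogen, as the terminal carbon of the alkyne, while N2 and S9 carry no substituent. The step drawn here, read from left to right, is a 1,3-dipolar cycloaddition of a nitrile sulfide to an alkyne.

In `CCC(=O)[C:5]#[N+:2][S-:9]`, C5 is triply bonded to N2, and N2 is singly bonded to S9. N2 bears a formal positive charge and S9 a formal negative charge, and C5 and S9 are the two ends of this three-atom chain. In `[CH:3]#[C:8]C(C)(C)C`, C3 and C8 are joined by a triple bond. Two bonds form in this step. The new bond C5-C3 joins the carbon end of the chain to the alkyne carbon that bears hydrogen, and the new bond S9-C8 joins the sulfur end to the alkyne carbon that bears the tert-butyl group. No bond breaks outright. C5-N2, a triple bond in the reactant, is a double bond in the Kekulé structure of the product, and C3-C8 likewise passes from a triple bond to a double bond. The bond between nitrogen and sulfur remains, and the formal charges are gone from the product. The product `CCC(=O)[c:5]1[cH:3][c:8](C(C)(C)C)[s:9][n:2]1` is an isothiazole, whose five-membered ring holds one sulfur, one nitrogen and three carbons. Its ring atoms run in the order C5, N2, S9, C8, C3, so the propanoyl group stands on the ring carbon bonded to nitrogen, the tert-butyl group stands on the ring carbon bonded to sulfur, and the hydrogen stands on the carbon between those two.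

A bond's progress is the share made of its change in Wiberg bond order from end to end of the path; the energies, electronic, in the gas phase, at B3LYP-D3(BJ)/def2-SVP, count from the complex of the two partners. This step's barrier is 6.8 kcal/mol and its reaction energy -79.3 kcal/mol. The saddle point has C5-C3 at 2.10 Å (bond order 0.29) and S9-C8 at 3.48 Å (bond order 0.12). 17%: so far, on the mean, the two forming bonds have come at the saddle point; over 205 steps of the class, computed alike, the median is 18%, and the middle eight tenths run from 16% to 20%: this step lies at the lower edge of that span, within a point of its end. Cut in two at their median reaction energy, -75.4 kcal/mol, these steps part so: the more downhill half has its saddle points at a median of 17%, the other half at 19%: in this class the bonds have come less far at the saddle points of the more downhill steps; this step is of the more downhill half. Three classes computed alike, in the order of their median reaction energies, each with that median and with the median of how far the bonds have come at its saddle points: this step's own class, 205 steps: -75.4 kcal/mol, 18%; 54 steps of the kind a ring closure of an alpha-diazoimine to a 1,2,3-triazole: -22.4 kcal/mol, 20%; 210 steps of the kind a Diels-Alder reaction of an azine with an alkene: -7.0 kcal/mol, 42%. Within 2 points of the median of this step's class: there lie eight of ten or more of its steps, and so much a next step of the class has to allow for; less far the more downhill that next step is. For steps of this kind the more reliable ωB97M-V/def2-TZVP puts the reaction energy about 8 kcal/mol lower than B3LYP-D3(BJ)/def2-SVP does, which would make it about -87 kcal/mol for this step. ωB97M-V/def2-TZVP also gives this step a barrier of 11.2 kcal/mol. At ωB97M-V/def2-TZVP the median reaction energy for this step's class would be about -83 kcal/mol in place of -75.4 kcal/mol. At ωB97M-V/def2-TZVP the median reaction energy for the Diels-Alder reaction of an azine with an alkene would be about -13 kcal/mol in place of -7.0 kcal/mol.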